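A: `C[C:9](C[CH:7]=[O:13])([OH:12])[CH2:2]N>>C[C:9](C[CH:7]([OH:13])[CH2:2]N)=[O:12]` is the first reaction, and `N[C:4](=O)[O:10]N[CH:3]=[O:5]>>N[C:4](=O)[O:5][C@@H:3]1N[O:10]1` is the second reaction. Which barrier stands higher, that of the aminomethyl shift from carbon to carbon in the first reaction or that of the carbamoyl shift from oxygen to oxygen in the second reaction, and does the order stay the same from electronic energy through to free energy?

B: Start with C9 in the reactant of the first reaction. Name what it bears.

A: C9 is a tertiary alcohol carbon with four groups on it: a methyl group, the hydroxyl group made of O12 and H12, the aminomethyl group whose carbon is C2, and a methylene that runs on to the aldehyde group of C7 and O13. The molecule is an open chain of eight heavy atoms. The amino group on C2 bears its one nitrogen.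

B: Now the aldehyde group at C7. Tell me what it has become at the other end of the arrow.

A: In the product C7 is a secondary alcohol carbon. It bears the hydrogen it started with, the methylene that leads back to C9, O13 with the former H12 on it, and C2 with its amino group. C9 is now a ketone carbon between the methyl group and that methylene, and O12 is its carbonyl oxygen. The whole aminomethyl group has moved from C9 to C7, and H12 has moved from O12 to O13. A ketone and a secondary alcohol stand at the end where a tertiary alcohol and an aldehyde stood at the start.

B: List the bond changes around C2 and H12.

A: C7-C2 forms and C2-C9 breaks. O13-H12 forms and O12-H12 breaks. C9-O12 rises to a double bond, and C7-O13 drops to a single bond. That makes two bonds formed, two broken and two changing order, all in this one step. At the transition state the reacting atoms form a ring of six atoms: C2, C9, O12, H12, O13 and C7. The methylene between C9 and C7 is no member of that ring, and neither are the methyl group and the amino group.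

B: Count the bonds to hydrogen on that reactant, with H12 included.

A: There are eleven: three on the methyl group, two on the methylene, two on C2, two on the nitrogen, one on C7, and H12 on O12. Ten of them stay on their atoms from one end of the arrow to the other, and H12 alone changes its partner.

B: Turn to O10 in the reactant of the second reaction. Name its neighbours.

A: O10 has two neighbours. On one side stands C4, the carbon of a carbamoyl group with its amino group and its carbonyl oxygen. On the other side stands a nitrogen with one hydrogen on it, and that nitrogen bears the formyl group of C3 and O5. This molecule is also an open chain, of seven heavy atoms.

B: Now C3 in the product.

A: C3 has four partners there: its hydrogen, O5, the nitrogen and O10. C3, the nitrogen and O10 make up a three-membered ring. Two sides of that ring were present at the start, the carbon-nitrogen bond and the nitrogen-oxygen bond. C4 now sits on O5, and the carbamoyl group is otherwise intact, with its amino group and its carbonyl oxygen. The carbamoyl group has moved from O10 to O5, and O5 hangs from the ring at C3.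

B: List the bond changes around C4.

A: C4-O5 forms and C4-O10 breaks. C3-O10 forms, and C3-O5 drops to a single bond. That makes two bonds formed, one broken and one changing order, in this one step. At the transition state the reacting atoms form a ring of four atoms: C3, O5, C4 and O10. The nitrogen between C3 and O10 is no member of that ring.

B: Count the bonds to hydrogen here too, with the one on C3 included.

A: There are four: two on the amino group of the carbamoyl group, one on the nitrogen next to O10, and the one on C3. All four stay on their atoms from one end of the arrow to the other.

B: Put the aminomethyl group beside the carbamoyl group.

A: Each is a group that moves from one atom to another within one molecule, and each reactant ends with a former carbonyl carbon under four single bonds. The moving atom is a methylene carbon in the first reaction and a carbonyl carbon in the second reaction. The group travels between two carbons in the first reaction and between two oxygens in the second reaction. The first reaction has one carbonyl group at each end of the arrow and no ring at either end. The second reaction starts with two carbonyl groups and ends with one, plus a ring. Read side by side from the drawings, one or more of the bonds that form or break in the first reaction end at a hydrogen atom, in the second reaction none does; both start from one molecule and end as one; the two are paired because their electronic barriers lie within 5.0 kcal/mol, their heavy atoms within three, they share no molecule and are not of one class. Each barrier is counted from the minimum at the reactant end of the path; all stand at ωB97M-V/def2-TZVP on geometries from B3LYP-D3(BJ)/def2-SVP in the gas phase. Temperature 298.15 K; zero-point and thermal terms from a frequency calculation at B3LYP-D3(BJ)/def2-SVP. From electronic energy to free energy, the first reaction's barrier in kcal/mol reads 68.5 (electronic energy), 65.7 (zero-point energy added), 65.3 (enthalpy), 66.4 (free energy, harmonic, 1 atm), 66.2 (free energy, low modes after Grimme, 1 M). The barrier of the second reaction, kind by kind, in kcal/mol: 68.6 (electronic energy), 67.1 (with zero-point energy), 66.7 (enthalpy), 68.3 (free energy, harmonic, 1 atm), 67.9 (free energy, low modes after Grimme, 1 M).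

B: The hydroxyl group and the aldehyde group of the first reaction sit in one molecule, and the carbamoyl group and the formyl group of the second reaction sit in one molecule too.

A: A move of the standard state from 1 atm to 1 M changes neither free-energy barrier: one species goes in and one saddle point comes out in each reaction. What is left of the last step once the standard state is set aside, about -0.1 in the first reaction and about -0.4 kcal/mol in the second, is the low modes' treatment after Grimme. In electronic energy the two barriers lie within 1.0 kcal/mol of each other; in free energy (low modes after Grimme, 1 M) the second reaction's is the higher by 1.7 kcal/mol. Step by step, the first reaction's barrier less the second's changes by -1.3 with zero-point energy, by 0.0 on the way to enthalpy, by -0.5 on the way to free energy and by +0.2 kcal/mol in the last step: together -1.6 kcal/mol, from -0.1 kcal/mol in electronic energy to -1.7 kcal/mol in free energy (low modes after Grimme, 1 M); a plus raises the first reaction's barrier against the second's. No other step moves the gap as far as zero-point energy does; among pairs of this kind (a hydrogen at the changing bonds in one reaction alone; both from one molecule to one) drawn as this one is, computed alike, in which one step leads at all, it is that step in 74 of every 100. Zero-point energy shifts the first reaction's barrier by -2.8 and the second reaction's by -1.5 kcal/mol; 1.3 kcal/mol lies between the two steps, and the lower one is the first reaction's.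

B: O12-H12 is the bond of the hydroxyl group on C9 in the reactant as drawn.

A: Above 2,500 cm-1 the first reaction has eleven modes in the reactant and ten at the saddle point, the second four and four; in both the first count equals the number of bonds to hydrogen atoms; the first reaction has one such mode fewer at its saddle point and one bond to hydrogen that breaks, O12-H12; the second reaction has none fewer and none that breaks. On the two drawings, with the stretches of bonds to hydrogen on one side and everything else on the other, the modes above 2,500 cm-1 move the first reaction's barrier by -5.0 and the second's by -0.2 kcal/mol: the first reaction's part is the lower by 4.8 kcal/mol; all other modes together move the first's by +2.2 and the second's by -1.3 kcal/mol.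

B: Take H12 once more, on its way from O12 to O13.

A: With one hydrogen passing between two oxygens in the first reaction and each hydrogen staying on its atom in the second reaction, in this pair, as in 79 of 100 of its kind, the lower zero-point step is that of the reaction with a hydrogen among the atoms whose bonds form or break; here every pair of the kind is counted, whichever step leads, and only the two zero-point steps are compared. Stretches of bonds to hydrogen make up the modes above 2,500 cm-1; the first reaction's saddle point has one such stretch fewer than the reactant, that of the bond to hydrogen that breaks, and that stretch's zero-point energy comes off the barrier; all other modes together take back 3.5 kcal/mol of the 4.8 kcal/mol that the modes above 2,500 cm-1 put between the two zero-point steps.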